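The bonds to be made and changed carry their atom labels in this drawing: `C/[N+:2]([O-:3])=[CH:5]/C1CC1.N#CC[CH:4]=[CH2:6]>>C[N:2]1[O:3][C@@H:4](CC#N)[CH2:6][C@H:5]1C1CC1`. As drawn, from left to right, this step is a 1,3-dipolar cycloaddition of a nitrone to an alkene. C5-C6 forms between the nitrone carbon and the methylene end of the alkene, and O3-C4 forms between the nitrone oxygen and the substituted alkene carbon. In the nitrone, N2 carries the positive charge and a methyl group, O3 carries the negative charge, and C5 holds one hydrogen and a cyclopropyl group. C5-N2 drops to a single bond, and N2 and O3 are both neutral in the product. The alkene is terminal: C6 has two hydrogens, and C4 holds one hydrogen and the cyanomethyl group. C6-C4 drops to a single bond. The product ring has five members: N2, O3, C4, C6 and C5. C4 and C5 are stereocentres in the product, each with four different groups: C4 has O3, C6, the cyanomethyl group and hydrogen, and C5 has N2, C6, the cyclopropyl group and hydrogen. A solvent model enters by single points alone, on the geometries optimised in the gas phase; every barrier here is an electronic energy at B3LYP-D3(BJ)/def2-SVP; as its zero a barrier has the separated molecules. For this step the calculation gives a barrier of 4.6 kcal/mol in the gas phase and of 9.8 kcal/mol in a conductor-like polarizable continuum model of acetonitrile, a shift of +5.2 kcal/mol with the change of medium. Across the 489 steps counted in this class, the shift of the barrier has +3.0 kcal/mol as its median and +1.6 kcal/mol to +4.4 kcal/mol as the span of eight in ten; this step belongs to those counted and lies above that span. If a further step of this class is in question, add 3.0 kcal/mol to the value in the gas phase, and the result estimates that step's barrier in the conductor-like model of acetonitrile, in most cases within 1.4 kcal/mol, the span's greatest distance from the median; no error of a continuum model is in that margin, only the spread of the shift. On the present step 4.6 kcal/mol plus 3.0 kcal/mol comes out at 7.6 kcal/mol, beside 9.8 kcal/mol computed in the conductor-like model of acetonitrile; the two lie 2.2 kcal/mol apart, outside the margin; the barrier in the gas phase, left as it is, lies 5.2 kcal/mol from the value computed in the conductor-like model of acetonitrile.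

How often such an estimate holds was counted on some computed cases of the class; for further cases it may hold less often.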